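`CC(=O)Oc1cccc(-[n:7]2[n:3][c:2](C)[o:9][c:4]2=O)c1`

The reactant carries a five-membered heterocycle with two nitrogens, one oxygen and two carbons in the ring. Three groups sit on that ring: a methyl group on C2, a carbonyl oxygen on C4 and a benzene ring on N7. The benzene ring in turn carries an acetate ester group, joined through its oxygen and meta to N7. N3 and O9 bear no substituent. The reaction as drawn is `CC(=O)Oc1cccc(-[n:7]2[n:3][c:2](C)[o:9][c:4]2=O)c1>>CC(=O)Oc1cccc([N-:7][N+:3]#[C:2]C)c1.O=[C:4]=[O:9]`. As drawn, from left to right, this step is a loss of carbon dioxide from a 1,3,4-oxadiazol-2(3H)-one to a nitrile imine.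

Going round the ring from N7, the atoms are N3, C2, O9 and C4, and C4 closes back onto N7. N7 is therefore bonded to N3 and to C4, while O9 bridges C2 and C4. In the Kekulé drawing of the ring, C2 and N3 share a double bond. Two bonds break: C2-O9 and N7-C4. Between these two bonds lies C4-O9, and that link stays, so C4, O9 and the carbonyl oxygen leave the ring as one fragment, the carbon dioxide `O=[C:4]=[O:9]`. C4-O9 rises to a double bond, and C4 now bears two double bonds to oxygen. The other fragment, `C[C:2]#[N+:3][N-:7]c1cccc(OC(C)=O)c1`, is an open chain. In it, C2 bears the methyl group and a triple bond to N3. N3 carries a formal positive charge, and N7 carries a formal negative charge along with the benzene ring. The acetate ester group is drawn alike on both sides of the reaction.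

Gas phase, electronic energies, barriers from the reactant at its lowest located minimum; the geometries come from B3LYP-D3(BJ)/def2-SVP. This step's barrier is 53.1 kcal/mol at B3LYP/def2-SVP and 53.3 kcal/mol at B3LYP-D3(BJ)/def2-SVP: it moves by +0.2 kcal/mol. Eight of ten of the 35 steps of its class computed alike show a move between -0.1 kcal/mol and +0.2 kcal/mol, with a median of +0.1 kcal/mol: this step lies at the upper edge of that span. A small median move, +0.1 kcal/mol: on a next step of this class computed alike allow for 0.2 kcal/mol around the barrier at B3LYP/def2-SVP with the median added: so near the sum came to the barrier at B3LYP-D3(BJ)/def2-SVP in eight of ten or more of these steps. For this step the sum is 53.2 kcal/mol and the barrier at B3LYP-D3(BJ)/def2-SVP 53.3 kcal/mol: 0.1 kcal/mol apart, within the allowance.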